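Before any number, the drawing has to be read: `C[C@@H:4]1[CH:6]=[C:3](c2ccoc2)[O:8]1>>C/[CH:4]=[CH:6]/[C:3](c1ccoc1)=[O:8]`. C4 carries a methyl group and a hydrogen, C6 carries one hydrogen, and C3 carries a furan ring; O8 is bonded to both C3 and C4. The reactant holds a ring of four atoms. Comparing the two sides, O8-C4 breaks. O8-C3 rises to a double bond, C6-C4 rises to a double bond, and C3-C6 drops to a single bond. As drawn, from left to right, this step is a four-electron ring opening of a 2H-oxete.

What has to be known next? How high is the barrier of this step, and can one figure describe it? Which kind of energy does each figure count, and from which starting point? Where does the step end?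

What follows is electronic energy at ωB97M-V/def2-TZVP on geometries from B3LYP-D3(BJ)/def2-SVP in the gas phase wherever nothing else is named, with each barrier counted from the reactant at its lowest located minimum. On that footing the calculation finds a barrier of 25.2 kcal/mol in electronic energy above the reactant at its lowest located minimum at ωB97M-V/def2-TZVP//B3LYP-D3(BJ)/def2-SVP in the gas phase.

A sceptic asks at once what happens when the vibrations enter at their zero point. The saddle point then stands at a barrier of 23.3 kcal/mol in electronic energy with zero-point energy above the reactant at its lowest located minimum at ωB97M-V/def2-TZVP//B3LYP-D3(BJ)/def2-SVP in the gas phase. And the enthalpy? Here the step shows a barrier of 23.5 kcal/mol in enthalpy above the reactant at its lowest located minimum at ωB97M-V/def2-TZVP//B3LYP-D3(BJ)/def2-SVP in the gas phase. What does a free energy say, with every mode treated as harmonic? The next figure is a barrier of 22.8 kcal/mol in free energy (harmonic, 1 atm) above the reactant at its lowest located minimum at ωB97M-V/def2-TZVP//B3LYP-D3(BJ)/def2-SVP in the gas phase. That harmonic treatment is itself a choice, so what of the low modes? Treated the other way, the step carries a barrier of 23.0 kcal/mol in free energy (low modes after Grimme, 1 atm) above the reactant at its lowest located minimum at ωB97M-V/def2-TZVP//B3LYP-D3(BJ)/def2-SVP in the gas phase.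

One choice remains within the free energy. The standard state is the reference condition, a fixed pressure of a gas or a fixed concentration of a dissolved species, to which a free energy is referred. Does changing that reference move this barrier? The harmonic route now has a barrier of 22.8 kcal/mol in free energy (harmonic, 1 M) above the reactant at its lowest located minimum at ωB97M-V/def2-TZVP//B3LYP-D3(BJ)/def2-SVP in the gas phase. The route through the low modes has a barrier of 23.0 kcal/mol in free energy (low modes after Grimme, 1 M) above the reactant at its lowest located minimum at ωB97M-V/def2-TZVP//B3LYP-D3(BJ)/def2-SVP in the gas phase.

From where is each of these figures counted? The minimum at the reactant end of the path is a starting point of its own. From that end the path shows a barrier of 25.2 kcal/mol in electronic energy above the minimum at the reactant end of the path at ωB97M-V/def2-TZVP//B3LYP-D3(BJ)/def2-SVP in the gas phase.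

Where does the step lead? The opening shows a -24.1 kcal/mol reaction energy in electronic energy between the minima at the two ends of the path at ωB97M-V/def2-TZVP//B3LYP-D3(BJ)/def2-SVP in the gas phase. The same opening shows a -27.7 kcal/mol reaction energy in electronic energy between the minima at the two ends of the path at B3LYP-D3(BJ)/def2-SVP in the gas phase.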